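`[H]/N=[CH:5]/[N+:3](=[O:4])[C:2]([O-:1])=[CH2:8]`

C5-O1 forms and C5-N3 breaks: that is the whole business of this step, and both changes turn on the same carbon. In the starting material `[H]/N=[CH:5]/[N+:3](=[O:4])[C:2]([O-:1])=[CH2:8]` the imine carbon C5 hangs on the positively charged nitrogen N3, which also carries the oxygen O4 and the carbon C2. C2 in turn holds the negatively charged oxygen O1 and the methylene end C8. In the product `[H]/N=[CH:5]/[O:1][C:2](=[CH2:8])[N:3]=[O:4]` the imine carbon has left N3 and is attached to O1. Both formal charges are gone. N3 keeps its double bond to O4 and its bond to C2, and C8 is still drawn doubly bonded to C2. The imine group has simply moved from nitrogen to the neighbouring oxygen, across C2.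

For someone who wants to use a computed number for such a shift, three things are open. How high is the climb from the reactant minimum to the saddle point? What does the step give back on reaching the product? And how much does the answer depend on the level that is asked?

A word on how the energies are counted comes before any of them: barriers are counted from the minimum at the reactant end of the path; unless something else is named they are given in electronic energy, in the gas phase, at B3LYP-D3(BJ)/def2-SVP. The saddle point and the minima on both sides were optimised at that level, and every other level was applied as a single point to those same structures.

Now the climb. Taking the levels by name, the geometry's own to begin with, on the geometries optimised at B3LYP-D3(BJ)/def2-SVP, the saddle point's and those of the minima on both sides, the barrier in electronic energy above the minimum at the reactant end of the path in the gas phase comes to 24.3 kcal/mol at B3LYP-D3(BJ)/def2-SVP, 24.1 kcal/mol at B3LYP/def2-SVP, 20.8 kcal/mol at M06-2X/def2-TZVP and 19.3 kcal/mol at ωB97M-V/def2-TZVP.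

Next comes what the step gives back. At the geometry's own level the calculation finds a reaction energy in electronic energy between the minima at the two ends of the path at B3LYP-D3(BJ)/def2-SVP in the gas phase that comes to -16.3 kcal/mol. With the dispersion term left out there is a reaction energy in electronic energy between the minima at the two ends of the path at B3LYP/def2-SVP//B3LYP-D3(BJ)/def2-SVP in the gas phase that comes to -16.3 kcal/mol. The third level in the row yields a reaction energy in electronic energy between the minima at the two ends of the path at M06-2X/def2-TZVP//B3LYP-D3(BJ)/def2-SVP in the gas phase that comes to -27.4 kcal/mol. The fourth yields a reaction energy in electronic energy between the minima at the two ends of the path at ωB97M-V/def2-TZVP//B3LYP-D3(BJ)/def2-SVP in the gas phase that comes to -27.1 kcal/mol.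

What remains are the differences in the climb, each set against the level of the geometry and taken in the same order. On the dispersion term, at B3LYP-D3(BJ)/def2-SVP, in electronic energy, the D3(BJ) dispersion term moves the barrier, counted from the minimum at the reactant end of the path, by 0.2 kcal/mol, which counts as about the same. As for the third level, going from B3LYP-D3(BJ)/def2-SVP to M06-2X/def2-TZVP//B3LYP-D3(BJ)/def2-SVP, in electronic energy in the gas phase, lowers the barrier, counted from the minimum at the reactant end of the path, by 3.4 kcal/mol. For the fourth, going from B3LYP-D3(BJ)/def2-SVP to ωB97M-V/def2-TZVP//B3LYP-D3(BJ)/def2-SVP, in electronic energy in the gas phase, lowers the barrier, counted from the minimum at the reactant end of the path, by 5.0 kcal/mol.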